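What does it cost to close a five-membered ring across this alkyne, and where does the step end? The reaction as drawn is `CC(=O)[C:1](C)=[N+:3]=[N-:9].C[C:8]#[C:4]C1CCC1>>CC(=O)[C@:1]1(C)[N:3]=[N:9][C:4](C2CCC2)=[C:8]1C`. As drawn, from left to right, this step is a 1,3-dipolar cycloaddition of a diazo compound to an alkyne. Partner A is `CC(=O)[C:1](C)=[N+:3]=[N-:9]`, which bears C1, N3 and N9, and partner B is `C[C:8]#[C:4]C1CCC1`, which bears C4 and C8.

Start with the drawing. C1 carries a methyl group and an acetyl group and is double-bonded to N3, and N3 is double-bonded to the end nitrogen, N9. In partner B, C8 carries a methyl group and C4 a cyclobutyl ring, so the two alkyne carbons bear different groups. The drawing joins the methyl end, C8, to C1 and the cyclobutyl end, C4, to N9. Two bonds form: C1-C8 and N9-C4. C1-N3 drops to a single bond, and C8-C4 goes from triple to double. The acetyl group and the cyclobutyl ring stay intact on the way across the arrow.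

That leaves several open questions. Do all these changes happen in a single move, or does the path pause partway? How far have the new bonds come at the transition state? Which partner gives electrons to which? What does it take to bend each partner into shape?

On the first question, along the path the bonds change in one stage. The saddle point has a single imaginary frequency of 441i cm-1, and the optimised structure there has C1-C8 at 2.29 Å and N9-C4 at 2.19 Å at the transition state. These bonds finish as C1-C8 at 1.51 Å at the product end of the path and N9-C4 at 1.43 Å.

To put a figure on progress, a definition is needed: by bond order is meant the Wiberg bond order in the IAO basis, by charge the IAO charge, at B3LYP-D3(BJ)/def2-SVP. The bond order of C1-C8 at the transition state, 0.28, and that of N9-C4, 0.30, are about the same. The two forming bonds have made 28% of their change in bond order on average at the transition state, and the pair shows a synchronicity of 0.99 at the transition state. The bonds already in place stand as C1-N3 with a bond order of 1.23 at the transition state, C8-C4 with a bond order of 2.43 and N3-N9 with a bond order of 2.25. Placing the saddle point between the two ends of the path, this is an early transition state.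

For the direction of electron flow, look at the frontier orbitals: the gap from the HOMO of partner B to the LUMO of partner A at B3LYP-D3(BJ)/def2-SVP, 4.7 eV, is smaller than the gap from the HOMO of partner A to the LUMO of partner B at B3LYP-D3(BJ)/def2-SVP, 7.7 eV.

Now the price. Unless something else is named, an energy here is an electronic energy at PBE0-D3(BJ)/def2-SVP on geometries from B3LYP-D3(BJ)/def2-SVP in the gas phase and a barrier is counted from the complex of the two partners. The climb comes out as a 21.9 kcal/mol barrier at PBE0-D3(BJ)/def2-SVP//B3LYP-D3(BJ)/def2-SVP in the gas phase, in electronic energy, above the complex of the two partners.

Next, the bending work on each molecule. The electronic distortion energy of partner A at B3LYP-D3(BJ)/def2-SVP in the gas phase, 21.5 kcal/mol, is larger than that of partner B, 12.4 kcal/mol. Set against the attraction between the bent partners, the 21.5 kcal/mol of electronic energy to distort partner A, the 12.4 kcal/mol of electronic energy to distort partner B and the electronic interaction energy of -19.8 kcal/mol between them add up to the barrier of 14.1 kcal/mol in electronic energy above the separated molecules at B3LYP-D3(BJ)/def2-SVP in the gas phase.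

Finally, the far side of the saddle point. The step ends with a reaction energy of -45.7 kcal/mol at PBE0-D3(BJ)/def2-SVP//B3LYP-D3(BJ)/def2-SVP in the gas phase, in electronic energy, between the minima at the two ends of the path.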